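A student asks: in `CC/[CH:2]=[N+:9](\C)[CH2-:6].CO[C:8](C)=[CH2:4]>>CC[C@@H:2]1[N:9](C)[CH2:6][C@:8](C)(OC)[CH2:4]1`, which bonds change, and how high is the way there?

Let us start with the drawing. C2 carries an ethyl group and one hydrogen, and it is double-bonded to N9. N9 carries a methyl group and the formal positive charge. Its other neighbour, C6, is a methylene end with the formal negative charge. In the second molecule, C8 bears a methoxy group and a methyl group, and C4 is a methylene end double-bonded to C8.

The step drawn here, read from left to right, is a 1,3-dipolar cycloaddition of an azomethine ylide to an alkene.

Partner A is `[CH2-:6]/[N+:9](C)=[CH:2]/CC`, which bears C2, C6 and N9, and partner B is `[CH2:4]=[C:8](C)OC`, which bears C4 and C8.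

Two bonds form, C2-C4 and C6-C8. C2-N9 and C4-C8 each drop to a single bond. The product is a ring of five atoms that holds N9.

What might one foresee from these groups? The forecaster reasoned that the methoxy group on C8 would push electron density onto C4, making C4 the nucleophilic end. It expected C2, with its ethyl group beside the nitrogen, to be the end that best accepts electrons from C4. The forecaster argued that C6-C8 should trail, because forming it means closing onto a carbon already bearing two heavy groups. From this the forecaster concluded that C2-C4 should be further along than C6-C8 at the transition state. The forecaster thought orbital matching should be only moderate with both partners electron-rich, but it expected the high reactivity of partner A to offset part of that.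

Now the saddle point. The optimised structure has a single imaginary frequency of 281i cm-1 and 2.45 Å for C2-C4 and 2.55 Å for C6-C8 at the transition state. The forecast of 2.20 Å for C2-C4 came out 0.25 Å too short. As for the other distance, the forecast of 2.55 Å for C6-C8 came out exactly right, which counts as a hit. For scale, the ring ends up with a C2-C4 distance of 1.55 Å at the product end of the path and a C6-C8 distance of 1.56 Å.

To compare the bonds, one measure is needed: by bond order is meant the Wiberg bond order in the IAO basis, by charge the IAO charge, at B3LYP-D3(BJ)/def2-SVP. How far has each forming bond come? C2-C4 stands at 23% of its change in bond order at the transition state, and C6-C8 stands at 22% of its change in bond order. The blind forecast that C2-C4 would be further along than C6-C8 at the transition state does not hold: C2-C4 and C6-C8 are about equally far along at the transition state. The step has a synchronicity of 0.98 at the transition state. Along the path C2-C4 and C6-C8 change together, and the path runs in one stage. The transition state is early. In the old framework, the calculation has a bond order of 1.35 for C2-N9 at the transition state, a bond order of 1.60 for C4-C8 and a bond order of 1.27 for C6-N9.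

Which partner gives electrons? Partner A has given up 0.10 e of charge at the transition state, and partner B has taken up 0.10 e of charge at the transition state. On the orbital side, the gap from the HOMO of partner B to the LUMO of partner A at B3LYP-D3(BJ)/def2-SVP, 6.0 eV, is larger than the gap from the HOMO of partner A to the LUMO of partner B at B3LYP-D3(BJ)/def2-SVP, 4.8 eV.

That leaves the height of the climb. For the energies, the level is ωB97M-V/def2-TZVP//B3LYP-D3(BJ)/def2-SVP in the gas phase, the energies are given in electronic energy and a barrier is counted from the separated molecules, unless something else is named. The calculation gives a barrier of 3.5 kcal/mol above the separated molecules, in electronic energy at ωB97M-V/def2-TZVP//B3LYP-D3(BJ)/def2-SVP in the gas phase. The blind forecast of 13.0 kcal/mol for the barrier in electronic energy above the separated molecules at ωB97M-V/def2-TZVP//B3LYP-D3(BJ)/def2-SVP in the gas phase came out 9.5 kcal/mol too high.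

Where does the step end? Its closing number is a reaction energy that comes to -71.6 kcal/mol between the separate, relaxed molecules of the two sides, in electronic energy at ωB97M-V/def2-TZVP//B3LYP-D3(BJ)/def2-SVP in the gas phase.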